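Let us start with what the forecaster could see and what it could not. It had the two drawn structures, the list of bonds that change, the method and the question; it had no number from the calculation. On the board, partner A is `COC(=O)[C:7](=[N+:2]=[N-:1])C(C)=O`, which bears N1, N2 and C7, and partner B is `[CH:6]1=[CH:3]C1`, which bears C3 and C6. The whole step reads `COC(=O)[C:7](C(C)=O)=[N+:2]=[N-:1].C1[CH:3]=[CH:6]1>>COC(=O)[C@@:7]1(C(C)=O)[N:2]=[N:1][C@@H:6]2C[C@H:3]12`. In partner A, C7 carries a methyl ester group and an acetyl group besides the diazo unit, and N1 is the terminal nitrogen. Partner B is a three-membered ring whose double bond is C3-C6. In the product C7-C3 is a new bond and N1-C6 is a new bond, so a five-membered ring closes, fused to the three-membered ring that partner B brings along.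

From these drawings the forecaster reasoned that both new bonds would form in one transition state. It thought the two carbonyl groups on C7 would pull down the filled frontier orbital of the diazo unit, so that donation from the double bond of the small ring into the empty orbital of the diazo group should carry the reaction. The forecaster pictured the largest lobe of that empty orbital on N1, and it expected the bond to nitrogen to be the shorter of the two at the saddle point. The doubly substituted C7 was expected to stay flat and conjugated, which should keep it further from C3. The forecaster judged the double bond of the small ring to be very reactive, and it expected a strongly exergonic step. Such a step should have an early transition state with both forming bonds still long. As for the barrier, the forecaster reasoned that counting from the complex would leave the cost of bringing the partners together already largely paid, though it thought the deactivated C7 would keep the barrier from vanishing.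

Now we go to the calculation, geometry before energy. The reacting atoms form a ring of five atoms at the saddle point, and the vibrational analysis there shows a single imaginary frequency of 445i cm-1. The carbon-carbon contact comes up as C7-C3 at 2.31 Å at the transition state. On this distance, the forecast of 2.45 Å for C7-C3 came out 0.14 Å too long, which counts as a hit. Across the ring we find N1-C6 at 2.18 Å. The forecast of 2.15 Å for N1-C6 came out 0.03 Å too short, which counts as a hit.

How far along are the two bonds? A convention is needed here: by bond order is meant the Wiberg bond order in the IAO basis, by charge the IAO charge, at B3LYP-D3(BJ)/def2-SVP. With that in hand, C7-C3 has covered 27% of the way to its product bond order at the transition state, and N1-C6 has covered 31% of the way to its product bond order. We can also write on the board that on average the two forming bonds stand at 29% of their change in bond order. The old double bond of partner B appears as C3-C6 with a bond order of 1.57. Where the saddle point lies along the path is the next question: the blind forecast that the transition state would be early holds: the saddle point is early.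

What does it cost to get there? We fix the bookkeeping once: what follows is free energy (harmonic, 1 M) at ωB97M-V/def2-TZVP on geometries from B3LYP-D3(BJ)/def2-SVP in the gas phase wherever nothing else is named, with each barrier counted from the complex of the two partners. A look at the two partners taken apart comes before the barrier itself: the 19.5 kcal/mol of electronic energy to distort partner A, the 7.0 kcal/mol of electronic energy to distort partner B and the electronic interaction energy of -16.9 kcal/mol between them add up to the barrier of 9.6 kcal/mol in electronic energy above the separated molecules at B3LYP-D3(BJ)/def2-SVP in the gas phase. Beyond the saddle point the path ends at the fused product, with a reaction energy in free energy (harmonic, 1 M) between the minima at the two ends of the path at ωB97M-V/def2-TZVP//B3LYP-D3(BJ)/def2-SVP in the gas phase that comes to -36.3 kcal/mol. For the climb from the complex, the calculation gives a barrier of 22.8 kcal/mol in free energy (harmonic, 1 M) above the complex of the two partners at ωB97M-V/def2-TZVP//B3LYP-D3(BJ)/def2-SVP in the gas phase. Set against that number, the blind forecast of 13.0 kcal/mol for the barrier in free energy (harmonic, 1 M) above the complex of the two partners at ωB97M-V/def2-TZVP//B3LYP-D3(BJ)/def2-SVP in the gas phase came out 9.8 kcal/mol too low.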